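`CS[c:7]1o[cH:2][cH:6][cH:8]1.N#C[C:9]#[C:1]C#N>>CS[C@@:7]12O[C@@H:2]([CH:6]=[CH:8]1)[C:1](C#N)=[C:9]2C#N`

`CC[c:7]1o[cH:2][cH:6][cH:8]1.N#C[C:9]#[C:1]C#N>>CC[C@:7]12O[C@H:2]([CH:6]=[CH:8]1)[C:1](C#N)=[C:9]2C#N`

The two reactions drawn here belong to one class: read from left to right, each is a Diels-Alder reaction with an alkyne as the dienophile.

Single change: the methylthio member carries a methylthio group on C7 of its furan, the ethyl member an ethyl group there. Everything else in the two drawings is the same. Each furan is a five-membered ring of C7, C8, C6, C2 and one oxygen, drawn with double bonds C7-C8 and C6-C2; C2, C6 and C8 each carry a hydrogen. The partner in both members is one alkyne, with the triple bond C9-C1 and a cyano group on each of those carbons. Two bonds form: C7-C9 and C2-C1. Neither drawing has a bond that breaks. Within the furan, C7-C8 and C6-C2 each drop to a single bond and C8-C6 rises to a double bond, while C9-C1 goes from triple to double. The varied group stands directly on C7, an atom that gains a bond, attached through sulfur in the methylthio member and through its methylene carbon in the ethyl member. Each product is a bicycle: a new six-membered carbon ring of C7, C8, C6, C2, C1 and C9, bridged across C7 and C2 by the former furan oxygen, with the varied group still on C7.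

Both members' barriers are counted from the separated molecules; the barriers are given in electronic energy, all of them at B3LYP-D3(BJ)/def2-SVP; both media use one set of geometries, optimised in the gas phase; which barrier is the lower is said only for gaps over 1.0 kcal/mol.

In the gas phase one finds a barrier of 9.8 kcal/mol for the methylthio member and of 11.0 kcal/mol for the ethyl member; the methylthio member's is the lower by 1.2 kcal/mol.

The methylthio member's barrier stands at 6.4 kcal/mol and the ethyl member's at 7.6 kcal/mol in a conductor-like polarizable continuum model of acetonitrile; the gap is 1.2 kcal/mol, and the lower barrier is the methylthio member's.

The methylthio member's barrier moves by -3.4 kcal/mol from the gas phase to the conductor-like model of acetonitrile, the ethyl member's by -3.4 kcal/mol; the gap, the ethyl member's barrier less the methylthio member's, stays at +1.2 kcal/mol: unchanged to the tenth.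

Taking the counted pairs of the class together, 89 pairs of 121 reactions, a gap moves by 0.4 kcal/mol in the median where a barrier moves by 0.9 kcal/mol (sizes alone), and by 0.9 kcal/mol or less in eight pairs of ten; 55 of the pairs have a gap that is called in the gas phase: in the conductor-like model of acetonitrile the order is kept in 51 of these, turned round in none and too close to call in 4; the count takes in this pair too.

Turning to a further pair of the class, the gap in the conductor-like model of acetonitrile is usually found within 0.9 kcal/mol of the gap in the gas phase; the barriers themselves move at least twice as far: 0.9 kcal/mol in the median against 0.4 kcal/mol; what is counted is what the change of medium does to a pair's gap, not the error of the continuum model.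

This pair's own move of the gap, 0.0 kcal/mol, lies within the 0.9 kcal/mol that covers eight cases of ten; the pair's order holds: the methylthio member has the lower barrier in the gas phase and in the conductor-like model of acetonitrile.

How often such an estimate holds was counted on some computed cases of the class; for further cases it may hold less often.

On the same geometries the more reliable ωB97M-V/def2-TZVP gives gas-phase barriers of 13.8 kcal/mol for the methylthio member and 12.3 kcal/mol for the ethyl member. By those values the ethyl member has the lower barrier, the reverse of the order found above. In acetonitrile, by the same solvent shifts as above, they become 10.4 kcal/mol for the methylthio member and 8.9 kcal/mol for the ethyl member, so there the ethyl member has the lower barrier, the reverse of the order found above.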